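In `C([C@]12[C:6]3C(=C[C@@H](C2)[C@@]3(C2[C@H]3CCO[C@H]3ON=2)C[C@@H]2[C@@H](CC[C@H]21)C)C(C)C)=O.C([CH:9]=[CH2:3])#N>>C1[C@@H]2[C@]3(C4=NO[C@@H]5OCC[C@H]45)[C@@:6](C=1C(C)C)([CH2:3][CH:9]C#N)[C@](C2)([C@H]1[C@H](C3)[C@H](C)CC1)C=O`, the substrate carries its radical centre at C6, which is bonded to three carbons: the alkene carbon bearing the isopropyl group, the quaternary carbon bearing the formyl group, and the quaternary carbon bearing the heterocycle. The acrylonitrile offers C3, an unsubstituted methylene end, and C9, which bears the cyano group. The change drawn is an attack of a carbon radical on an alkene that bears an acceptor group. The bond C6-C3 forms, C3-C9 becomes single, and the product carries its radical centre at C9.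

The forecaster reasoned that the cage would keep allylic delocalization at C6 almost absent. The radical should then be pyramidal and sigma-like. Such a centre should be more reactive than an ordinary tertiary radical, and it should be fairly nucleophilic toward the alkene. The cyano group should stabilize the developing radical at C9. Contact with the formyl group, the isopropyl group and the heterocycle should raise the barrier somewhat. The forecaster concluded that the forming bond would remain long at an early transition state.

The optimised saddle point shows C6-C3 at 2.38 Å at the saddle. The forecast of 2.35 Å for C6-C3 proved 0.03 Å too short. The alkene bond appears with a C3-C9 separation of 1.33 Å at the reactant end, C3-C9 at 1.35 Å in the transition structure and C3-C9 at 1.49 Å in the path's last minimum. The new bond is found with C6-C3 measuring 1.55 Å at the product end of the path.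

The neural network potential OrbMol v2 supplied both geometries and energies. Gas-phase electronic energy is meant, measured from the complex of both partners. The step comes with a barrier of 4.6 kcal/mol. The blind guess of 5.0 kcal/mol for the barrier proved 0.4 kcal/mol too high. For the whole step the calculation places a reaction energy of -31.2 kcal/mol, between the two end minima. Just one starting conformer and arrangement of the partners was followed. The potential stands in for ωB97M-V with def2-TZVPD.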